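Reading the drawing first, `O=[C:6]=[CH:4]/[CH:8]=[CH:5]\[CH:1]=[CH:9]/C(F)(F)F>>O=[C:6]1[CH:4]=[CH:8][CH:5]=[CH:1][C@@H:9]1C(F)(F)F`: C9 carries the trifluoromethyl group and one hydrogen, and its other neighbour is C1. At the opposite end of the chain stands C6, the central carbon of a ketene, double-bonded to oxygen on one side and to C4 on the other. C4, C8, C5 and C1 each carry one hydrogen and no other group. So the two chain ends are a ketene carbon with no hydrogen and an alkene carbon bearing the trifluoromethyl group.

Note to self: walk along the reactant bond by bond. C6-C4 is double, C4-C8 single, C8-C5 double, C5-C1 single, C1-C9 double. The C8-C5 double bond is drawn cis, with C4 and C1 on the same side of it.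

Now the product. As drawn, it is a six-membered ring, a cyclohexadienone. C6 keeps its oxygen and is now a ring ketone carbon. C4-C8 and C5-C1 are the two ring double bonds. C9 is a saturated ring carbon and a stereocentre as drawn, still holding its hydrogen and its trifluoromethyl group, and it stands right next to the ketone carbon. The hydrogen on C9 stays on C9, and the same goes for every other hydrogen, so reactant and product are isomers. Nothing leaves, nothing is added, and no bond breaks outright: the chain simply bites its own tail, and the double bonds shift along it by one position.

How high is the barrier to this ring closure?

No structure was relaxed in a solvent: each number there rests on single points at the gas-phase geometries and is set against the gas phase; energies are electronic, at B3LYP-D3(BJ)/def2-SVP, the barrier counted from the minimum at the reactant end of the path; 0.5 kcal/mol or less counts as about the same. In the calculation, the closure of the ketene chain to the ring has a barrier of 12.4 kcal/mol in the gas phase. The new bond in this step is C6-C9, joining the ketene carbon to the carbon that bears the trifluoromethyl group. Acetonitrile lowers the barrier by 0.3 kcal/mol in the conductor-like model and lowers it by 0.3 kcal/mol in SMD: both count as about the same as in the gas phase. Toluene lowers the barrier by 0.1 kcal/mol in the conductor-like model and lowers it by 0.1 kcal/mol in SMD: both count as about the same as in the gas phase. Acetonitrile and toluene leave the barrier about where the other does, 0.2 kcal/mol apart, both in the conductor-like model. By charge is meant the IAO charge. The labelled atoms are C6, C4, C8, C5, C1 and C9, the carbons of the chain from the ketene carbon to the carbon bearing the trifluoromethyl group, where C6-C9 forms, C4-C8 and C5-C1 each rise to a double bond, and C6-C4, C8-C5 and C1-C9 each drop to a single bond. At the transition state the labelled atoms bear 0.11 e less charge, signs aside, than at the reactant end of the path. In every 100 steps computed alike whose labelled atoms bear over 0.10 e less charge, signs aside, at the transition state, acetonitrile in the conductor-like model lowers the barrier in 31, raises it in 33 and leaves it about the same in 36: this step belongs to the 36 with about the same barrier; in SMD acetonitrile leaves this step's barrier about the same.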